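I start with what the forecaster could see: the structures and the bonds that change. It could see no number of the calculation. So I begin where it began.

`c1([nH]c2c(c(-c3ccccc3)cs2)[c:7]([O-:5])c1Cl)=O.C=C[CH2:1][Br:8]>>c1(=O)c(Cl)[c:7]([O:5][CH2:1]C=C)c2c(scc2-c2ccccc2)[nH]1.[Br-:8]`

As drawn, the step is a substitution of halide by an aryloxide.

The substrate is `O=c1[nH]c2c([c:7]([O-:5])c1Cl)c(-c1ccccc1)cs2`, and the allyl bromide is `C=C[CH2:1][Br:8]`. I read the drawing. O5 sits on the ring carbon C7 and carries the formal negative charge. That six-membered ring also holds a chlorine on the carbon next to C7, and it is fused to a thiophene ring bearing a phenyl group. C1 is a methylene carbon next to the vinyl group, and it carries Br8. Two bonds matter to me here: O5-C1 forms and C1-Br8 breaks. In the product, O5 bears the allyl group and bromide stands alone.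

Now the forecaster's reasoning, barrier first. The forecaster expected the charge on O5 to spread through C7 into the ring system. It reasoned that the chlorine would draw off further density. That should make O5 a weak nucleophile and raise the barrier. The forecaster expected the allyl group to work the other way. The vinyl group should overlap with the changing bonds and stabilise the transition state. Bromide should also be a good leaving group. The forecaster judged that these effects would partly cancel.

For the geometry the forecaster reasoned that a stabilised oxygen nucleophile would need C1-Br8 stretched before the new bond could pay off. It expected O5-C1 at the transition state to be clearly longer than in the product.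

I turn to the calculation.

The source of coordinates and energies is a neural network potential, OrbMol v2. Energies are gas-phase electronic energy, counted from the complex of both partners, unless noted.

The calculation gives the step a 17.0 kcal/mol barrier. The blind guess of 15.0 kcal/mol for the barrier lies 2.0 kcal/mol under the calculated value. The path began from one initial conformer.

I look at the saddle point next. Bond orders (Wiberg) and charges were taken from GFN2-xTB. The substrate has given up charge at the saddle point, and the allyl bromide has taken up charge at the transition state. The three reacting atoms line up with O5-C1-Br8 at 165° at the saddle. The optimised structure has O5-C1 with a bond order of 0.33 in the transition state and C1-Br8 with a bond order of 0.39. Beside them stands C7-O5 with a bond order of 1.35.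

Lengths remain, and I take the breaking bond here. The computed structures show a C1-Br8 length of 1.98 Å at the path's start and a C1-Br8 distance of 2.60 Å at the transition state. The guess of 2.40 Å for C1-Br8 is 0.20 Å shorter than the calculated value.

Now the forming bond. I write down an O5-C1 distance of 1.46 Å at the product end and an O5-C1 distance of 1.98 Å in the transition state. The forecast of 2.02 Å for O5-C1 is 0.04 Å longer than the calculated value. The potential aims to copy ωB97M-V with def2-TZVPD.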